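In `Fc1ccc([C@@H:3]([CH:4]=[CH2:5])[O:7][C:9](C(F)(F)F)=[NH:8])cc1>>Fc1ccc(/[CH:3]=[CH:4]\[CH2:5][NH:8][C:9](C(F)(F)F)=[O:7])cc1`, N8-C5 forms. In the same step, O7-C3 breaks. As drawn, from left to right, this step is a [3,3]-sigmatropic rearrangement of an allylic imidate to an amide (the Overman type). The reactant, `[CH2:5]=[CH:4][C@@H:3]([O:7][C:9](=[NH:8])C(F)(F)F)c1ccc(F)cc1`, is an open-chain molecule with one stereocentre, C3. This carbon carries one hydrogen, a para-fluorophenyl ring, the vinyl group made up of C4 and C5, and O7. C5 is a methylene end, joined by a double bond to C4, which bears one hydrogen. O7 links C3 to C9, and C9 carries the trifluoromethyl group and a double bond to N8, which bears one hydrogen. N8 and C5, the two atoms that must become bonded, stand at opposite ends of the chain N8, C9, O7, C3, C4, C5. At the saddle point the reacting atoms form a ring of six atoms, in a chair shape. Four other bonds change in the same step: C9-O7 rises to a double bond, C3-C4 rises to a double bond, N8-C9 drops to a single bond and C4-C5 drops to a single bond. The para-fluorophenyl ring stays on C3 and the trifluoromethyl group stays on C9, and no bond within either group changes. The product, `[O:7]=[C:9]([NH:8][CH2:5]/[CH:4]=[CH:3]\c1ccc(F)cc1)C(F)(F)F`, has a new amide unit, in which C9 bears O7 as a carbonyl oxygen and N8 bears C5 and one hydrogen. It also has a new alkene between C3 and C4, drawn with the ring on C3 and the methylene carbon C5 on C4 cis to each other, and C3 is no longer a stereocentre. Counted from the reactant at its lowest located minimum: electronic energies, gas phase, geometries from B3LYP-D3(BJ)/def2-SVP throughout. This step's barrier reads 28.9 kcal/mol at B3LYP-D3(BJ)/def2-SVP and 28.2 kcal/mol at B3LYP-D3(BJ)/def2-TZVP, a move by -0.7 kcal/mol. For that change the class's median is -1.3 kcal/mol over 85 steps computed alike; eight of ten lie between -2.3 kcal/mol and -0.1 kcal/mol; this step lies inside that span. Add the class's median to a barrier at B3LYP-D3(BJ)/def2-SVP: in eight of ten or more of these steps the sum lay within 1.2 kcal/mol of the barrier at B3LYP-D3(BJ)/def2-TZVP; on a next step of the class allow for as much. This step's own sum, 27.6 kcal/mol, misses its barrier at B3LYP-D3(BJ)/def2-TZVP by 0.6 kcal/mol: within the allowance; without the median added the miss is 0.7 kcal/mol; this step is itself among the 85 steps counted. On the same geometries the more reliable ωB97M-V/def2-TZVP gives this step a barrier of 35.6 kcal/mol.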